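What does this step break, and which molecules stand on each side of it?

Take the drawing first, `CN(C)[C@H]1[C@H](C=O)[C@@H:7]2[N:9]=[N:6][C@@:1]1(C)[N:4]=[N:8]2>>CN(C)[C@H]1[C@H](C=O)[CH:7]=[N:9][N:6]=[C:1]1C.[N:8]#[N:4]`, and read the groups at the reacting atoms: C1 carries a methyl group and C7 carries one hydrogen, while the ring carbon bonded to C1 carries a dimethylamino group and the ring carbon bonded to C7 carries a formyl group. The step drawn here, read from left to right, is a retro-Diels-Alder loss of dinitrogen from the bicyclic adduct of an azine and an alkene.

The reactant, `CN(C)[C@H]1[C@H](C=O)[C@H:7]2[N:8]=[N:4][C@:1]1(C)[N:6]=[N:9]2`, has C1 and C7 as its bridgeheads, joined by three bridges of two atoms each: N4 and N8 with a double bond between them, N6 and N9 with another, and the two substituted ring carbons. N4 and N6 are bonded to C1; N8 and N9 are bonded to C7. On the right stand two molecules, the organic product `C[C:1]1=[N:6][N:9]=[CH:7][C@@H](C=O)[C@@H]1N(C)C` and dinitrogen, `[N:8]#[N:4]`. The ring of the organic product has six members, four carbons and two adjacent nitrogens. Two bonds break: C1-N4 and N8-C7. No new connection between atoms appears on the product side. Among the bonds that remain, C1-N6 rises to a double bond, C7-N9 rises to a double bond, N9-N6 drops to a single bond, and N4-N8 rises to a triple bond.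

All energies are electronic energies in the gas phase; both levels are run on one set of geometries, from B3LYP-D3(BJ)/def2-SVP; a reaction energy is the difference between the separate, relaxed molecules of the two sides. For this step the calculation gives a reaction energy of -38.0 kcal/mol at M06-2X/def2-TZVP and of -35.7 kcal/mol at ωB97M-V/def2-TZVP: a shift of +2.3 kcal/mol. In this class, with 538 steps counted, the median shift is +2.1 kcal/mol and eight of ten fall between +1.8 kcal/mol and +2.5 kcal/mol; among those counted, this step lies inside that span. On a further step of the class, the class's rule gives that step's reaction energy at ωB97M-V/def2-TZVP as the one at M06-2X/def2-TZVP plus 2.1 kcal/mol, with a margin of 0.4 kcal/mol, that span's farthest reach from its median; that margin is on the change of level alone. Worked on this step, -38.0 kcal/mol plus 2.1 kcal/mol makes -35.9 kcal/mol; at ωB97M-V/def2-TZVP the calculation gives -35.7 kcal/mol, a gap of 0.2 kcal/mol, inside the margin.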